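`C[C:2]#[N+:6][O-:3].C[C:8](C)=[N:7]CC#N`

The bonds of this reaction change in a ring of five reacting atoms at the saddle point, C2, N6, O3, C8 and N7, and the reaction as drawn is `C[C:2]#[N+:6][O-:3].C[C:8](C)=[N:7]CC#N>>C[C:2]1=[N:6][O:3][C:8](C)(C)[N:7]1CC#N`. As drawn, from left to right, this step is a 1,3-dipolar cycloaddition of a nitrile oxide to an imine.

A synthetic chemist reads the two partners one at a time. The nitrile oxide `C[C:2]#[N+:6][O-:3]` has a working part of three atoms, C2, N6 and O3, with a methyl group on C2. C2 is triple-bonded to N6, and N6 is singly bonded to O3. As drawn, N6 carries a formal plus charge and O3 a formal minus charge, which leaves the molecule neutral overall.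

The imine `C[C:8](C)=[N:7]CC#N` brings the double bond between N7 and C8. C8 carries two methyl groups and bears no hydrogen. N7 carries a methylene group, and that methylene group ends in a cyano group. The cyano group stands outside the reacting atoms, and its bonds are drawn the same on both sides of the arrow.

Each end of the three-atom chain pairs with one end of the imine double bond. The carbon of the chain goes to the imine nitrogen: C2-N7 forms. The oxygen of the chain goes to the imine carbon: O3-C8 forms. C2-N6 drops to a double bond, and N7-C8 drops to a single bond. The bond between N6 and O3 is drawn single on both sides.

The two new bonds close a neutral five-membered ring in the product `C[C:2]1=[N:6][O:3][C:8](C)(C)[N:7]1CC#N`, with one oxygen and two nitrogens in it. C2 now bears its methyl group, N7 and a double bond to N6. C8 now bears two methyl groups, O3 and N7. N7 now has three single bonds, to C2, to C8 and to the methylene group.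

B3LYP-D3(BJ)/def2-SVP for energies, geometries and harmonic frequencies alike, ideal gases at 298.15 K and 1 atm each; in this class two molecules meet at the saddle point, and barriers count from the separated molecules. The Gibbs free energy of activation is the electronic barrier plus the changes in zero-point energy and thermal enthalpy, plus the entropy term, which is minus the temperature times the change in entropy. 7.1 kcal/mol in electronic energy, 20.2 kcal/mol in free energy: a correction of +13.1 kcal/mol. By itself the entropy term is +12.8 kcal/mol: two molecules that moved freely are one unit at the saddle point, and that motion is now vibration. 57 reactions counted for the class: a median correction of +13.4 kcal/mol, four in five between +11.7 kcal/mol and +14.5 kcal/mol; here it lies inside that range. A margin of 1.7 kcal/mol around the electronic barrier plus 13.4 kcal/mol took in at least four in five of these reactions: keep it for a further reaction. This reaction's own sum, 20.5 kcal/mol, misses the computed 20.2 kcal/mol by 0.3 kcal/mol: inside the margin.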